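The question is how high the barrier of the step `NC(=O)/[C:5](=[CH:7]\CCCC[CH:2]=[CH2:4])[CH:3]=[CH2:9]>>NC(=O)[C:5]1=[CH:3][CH2:9][CH2:4][C@H:2]2CCCC[C@H:7]21` stands, how long its two forming bonds are at the transition state, and where that transition state lies on the path.

On seeing these structures, the forecaster reasoned that the carboxamide group would withdraw electron density from the diene and that the plain alkene would bring no activation of its own.

The step drawn here, read from left to right, is an intramolecular Diels-Alder reaction.

The drawing gives the atoms their roles. C3 and C9 are doubly bonded, as are C5 and C7, and these four carbons form one conjugated chain with the carboxamide group on C5. A chain of four methylene groups links C7 to C2, and C2 and C4 are the two carbons of the terminal alkene. The product `NC(=O)[C:5]1=[CH:3][CH2:9][CH2:4][C@H:2]2CCCC[C@@H:7]12` has two six-membered rings fused together. Two bonds form, C7-C2 and C9-C4. In the same step C5-C3 rises to a double bond, while C7-C5, C3-C9 and C2-C4 each drop to a single bond.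

The forecaster concluded that the electronic pairing would be mismatched and that the activation should be raised by it. The forecaster reasoned that the tether would offer an entropic advantage that should compensate only in part. Those two thoughts were meant to fix the height of the barrier.

The two new bonds were not expected to keep pace with each other. The forecaster expected the tether to pull C2 close to C7, so C7-C2 should be the shorter of the two at the transition state. The forecaster mistook C7 for the diene terminus remote from the amide-bearing C5, though C7 is bonded directly to C5 and the remote terminus is C9. C9-C4 should lag behind, with C9 conjugated through C3 to the amide-stabilized C5. The forecaster judged that the overall degree of bond formation would stay intermediate, so the transition state should lie centrally between reactant and product.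

Now to the calculation. Unless something else is named, an energy here is an electronic energy with zero-point energy at ωB97X-D/def2-SVP on geometries from B3LYP-D3(BJ)/def2-SVP in the gas phase and a barrier is counted from the reactant at its lowest located minimum. The path has a single stage. Its height is the first thing to settle, and the calculation arrives at a barrier that comes to 26.3 kcal/mol above the reactant at its lowest located minimum, in electronic energy with zero-point energy at ωB97X-D/def2-SVP//B3LYP-D3(BJ)/def2-SVP in the gas phase. The blind forecast of 27.0 kcal/mol for the barrier in electronic energy with zero-point energy above the reactant at its lowest located minimum at ωB97X-D/def2-SVP//B3LYP-D3(BJ)/def2-SVP in the gas phase lies 0.7 kcal/mol over the calculated value and counts as a hit. The step as a whole carries a -47.3 kcal/mol reaction energy between the reactant and the product, each at its lowest located minimum, in electronic energy with zero-point energy at ωB97X-D/def2-SVP//B3LYP-D3(BJ)/def2-SVP in the gas phase.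

The next matter is the geometry of the saddle point. The calculated transition state is cis: the two rings meet at a reacting carbon-carbon bond, and the two atoms on its carbons that lie in neither ring stand on the same side of that bond.

Take the tether-side bond, where the optimised structure has a C7-C2 distance of 2.36 Å at the transition state. The forecast of 2.15 Å for C7-C2 is 0.21 Å shorter than the calculated value. At the other end of the diene the structure has a C9-C4 distance of 2.19 Å. The forecast of 2.30 Å for C9-C4 is 0.11 Å longer than the calculated value and counts as a hit. The guess that C7-C2 would be the shorter of the two forming bonds does not hold. For scale, the path ends with a C7-C2 distance of 1.58 Å at the product end of the path and a C9-C4 distance of 1.53 Å.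

Distances alone leave open how the electrons have moved, so bond orders and charges come next. The bond orders are of Wiberg's kind, in the IAO basis and the charges are IAO charges, at B3LYP-D3(BJ)/def2-SVP. The new bonds appear at the saddle point as C7-C2 with a bond order of 0.31 at the transition state and C9-C4 with a bond order of 0.39. Within the conjugated chain the same structure has C5-C3 with a bond order of 1.32, C7-C5 with a bond order of 1.47 and C3-C9 with a bond order of 1.51. The alkene contributes C2-C4 with a bond order of 1.53.

The four carbons that take up new bonds can be followed one at a time. The path starts with -0.07 e on C7 at the reactant end of the path and reaches -0.10 e on C7 at the transition state. Across the new bond it starts with -0.11 e on C2 at the reactant end of the path and reaches -0.13 e on C2 at the transition state. At the other pair of termini the path opens with -0.29 e on C9 at the reactant end of the path and arrives at -0.25 e on C9 at the transition state. The alkene partner of that atom opens with -0.30 e on C4 at the reactant end of the path and arrives at -0.27 e on C4 at the transition state.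

That leaves the position of the transition state on the path. C7-C2 stands at 32% of its change in bond order, and C9-C4 stands at 39% of its change in bond order. On average the two forming bonds stand at 36% of their change in bond order. The blind forecast that the transition state would be central does not hold: the transition state is early. For steps of this kind the more reliable ωB97M-V/def2-TZVP puts the reaction energy about 5 kcal/mol higher than ωB97X-D/def2-SVP does, which would make it about -42 kcal/mol with zero-point energy for this step.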